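How high is the barrier in `C1CC([c:6]2[n:8][n:9][cH:5][n:10][n:7]2)C1.C[CH:1]=[CH2:4]>>C[C@@H:1]1[C@:6]2(C3CCC3)[N:8]=[N:9][C@@H:5]([N:10]=[N:7]2)[CH2:4]1`, and what does its transition state look like?

The forecaster's first thought on seeing the structures was that the six-membered ring would serve as the electron-poor diene and the alkene as the electron-rich dienophile. As drawn, from left to right, this step is a Diels-Alder reaction of an azine with an alkene or allene. Partner A is `[cH:5]1[n:9][n:8][c:6](C2CCC2)[n:7][n:10]1`, which bears C5, C6, N7, N8, N9 and N10, and partner B is `[CH2:4]=[CH:1]C`, which bears C1 and C4.

Look now at what the drawing itself tells you. C5 and C6 are the two ring carbons, and they stand opposite each other, each between two nitrogens. C5 carries a hydrogen and C6 a cyclobutyl group. C1 carries the methyl group, while C4 is the methylene end of the alkene. Two bonds form, C5-C4 and C6-C1, and they bridge the ring across its two carbons. All four nitrogens remain in the product, drawn as two double bonds, N9-N8 and N10-N7, while C4-C1 drops from a double to a single bond.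

Next the forecaster reasoned that C5 would be the more electrophilic and accessible end of the ring. It thought that C4 would carry the largest lobe of the highest occupied orbital of the alkene. C5-C4 should therefore be the shorter of the two forming bonds at the transition state. The forecaster judged that C6-C1 would stay noticeably longer because two substituted carbons would be approaching each other with smaller orbital coefficients.

For the barrier, the forecaster argued that the alkyl group would raise the lowest unoccupied orbital of the ring. It assumed that the ring had no electron-withdrawing group to help and that the alkene was unactivated. The forecaster concluded that this would be a sluggish pair with a barrier in enthalpy to match. It reasoned that the forming bonds would still be long at the top and the ring only partly pyramidalised. The forecaster pictured a transition state midway along the path.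

Now take the calculation one question at a time. It locates the saddle point, with a single imaginary frequency of 460i cm-1. The path runs in one stage.

The optimised structure has a C5-C4 distance of 2.06 Å at the transition state and then a C5-C4 distance of 1.55 Å at the product end of the path. The blind forecast of 2.20 Å for C5-C4 at the transition state proved 0.14 Å too long, which counts as a hit.

Over on the substituted side, the structure shows a C6-C1 distance of 2.25 Å and then a C6-C1 distance of 1.57 Å at the product end of the path. The blind forecast of 2.40 Å for C6-C1 at the transition state proved 0.15 Å too long, which counts as a hit.

Next comes the question of how far each bond has come, and here by bond order is meant the Wiberg bond order in the IAO basis, by charge the IAO charge, at B3LYP-D3(BJ)/def2-SVP. Within partner A the saddle point has N10-N7 with a bond order of 1.61 at the transition state and N9-N8 with a bond order of 1.60. Partner B shows C4-C1 with a bond order of 1.49. The bond order of C5-C4 at the transition state, 0.42, is larger than that of C6-C1, 0.32. C5-C4 has made 43% of its change in bond order at the transition state, and C6-C1 has made 34% of its change in bond order. On average the two forming bonds stand at 39% of their change in bond order. The blind forecast that the transition state would be central does not hold: the transition state is early.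

The orbitals of the two partners deserve a look as well. The gap from the HOMO of partner A to the LUMO of partner B at B3LYP-D3(BJ)/def2-SVP, 6.9 eV, is larger than the gap from the HOMO of partner B to the LUMO of partner A at B3LYP-D3(BJ)/def2-SVP, 4.0 eV. Over the same structure, partner A has taken up 0.15 e of charge at the transition state, and partner B has given up 0.15 e of charge at the transition state.

Energies come last, and this is the setting, unless another is named: enthalpy, ωB97M-V/def2-TZVP//B3LYP-D3(BJ)/def2-SVP, the gas phase, with a barrier measured from the complex of the two partners. Across the whole step the calculation arrives at a reaction energy that comes to -19.5 kcal/mol in enthalpy between the minima at the two ends of the path at ωB97M-V/def2-TZVP//B3LYP-D3(BJ)/def2-SVP in the gas phase. For the climb to the saddle point, one set of structures, the saddle point and the minima on both sides as optimised at B3LYP-D3(BJ)/def2-SVP, gives a barrier in enthalpy above the complex of the two partners in the gas phase of 15.1 kcal/mol at B3LYP-D3(BJ)/def2-SVP, 18.1 kcal/mol at B3LYP/6-31G(d), 17.0 kcal/mol at B3LYP-D3(BJ)/def2-TZVP, 16.4 kcal/mol at M06-2X/def2-TZVP and 17.3 kcal/mol at ωB97M-V/def2-TZVP. The blind forecast of 24.0 kcal/mol for the barrier in enthalpy above the complex of the two partners at ωB97M-V/def2-TZVP//B3LYP-D3(BJ)/def2-SVP in the gas phase proved 6.7 kcal/mol too high.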